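Right, the reactant end. I read the two partners as drawn and nothing else. The whole step is `[CH:7]#[N+:2][O-:4].FC(F)(F)Oc1ccc([C:6]#[N:9])cc1>>FC(F)(F)Oc1ccc(-[c:6]2[o:4][n:2][cH:7][n:9]2)cc1`. One partner is `[CH:7]#[N+:2][O-:4]`. It is a chain of three heavy atoms: C7, N2, O4. C7 carries the one hydrogen and a triple bond to N2. N2 bears a formal plus charge. O4 bears a formal minus charge. The other partner is `FC(F)(F)Oc1ccc([C:6]#[N:9])cc1`. A benzene ring carries two groups on opposite carbons. One is the trifluoromethoxy group. The other is the cyano group, with C6 tied to the ring and a triple bond from C6 to N9.

The right side holds a new ring of five atoms. I walk round it: C6 to O4, O4 to N2, N2 to C7, C7 to N9, N9 back to C6.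

As drawn, from left to right, this step is a 1,3-dipolar cycloaddition of a nitrile oxide to a nitrile.

Two bonds must form: C7-N9 and O4-C6. C7, N2 and O4 enter the ring from one partner. C6 and N9 enter it from the other. C7 keeps its hydrogen. C6 keeps its bond to the benzene ring. C7-N2 and N9-C6 are drawn triple on the left and stand as ring bonds on the right.

Now I follow the path and take my questions one at a time. I fix my terms. Barriers are counted from the complex of the two partners; unless something else is named they are given in electronic energy, in the gas phase, at B3LYP-D3(BJ)/def2-SVP. Bond orders are Wiberg bond orders in the IAO basis and charges are IAO charges.

I look at C7 and N9, then at O4 and C6. At 2% of the stretch of the path in which the bonds change the electronic energy at B3LYP-D3(BJ)/def2-SVP in the gas phase is 12.7 kcal/mol above the complex of the two partners, with C7-N9 at 2.35 Å (bond order 0.08), O4-C6 at 2.57 Å (0.06).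

Where does the transition state lie? The transition state lies at 26% of the stretch of the path in which the bonds change.

How far have the bond changes come at that point? Judged by how far the bond changes have come at the transition state, 22% on average (under 40% early, over 60% late), the transition state is early; the per cent of the stretch says where it lies on the way, which is another measure.

How high is the saddle point? In the calculation the climb to that saddle point comes out as a barrier of 18.8 kcal/mol in electronic energy above the complex of the two partners at B3LYP-D3(BJ)/def2-SVP in the gas phase. Beside it I set a barrier of 20.6 kcal/mol in electronic energy above the complex of the two partners at ωB97M-V/def2-TZVP//B3LYP-D3(BJ)/def2-SVP in the gas phase.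

Do C7-N9 and O4-C6 change together or one after the other? Along the path O4-C6 lags behind C7-N9.

Where does each bond reach half of its change? C7-N9 reaches half of its change at 40% of the stretch of the path in which the bonds change. O4-C6 reaches half of its change at 65% of that stretch. Along the path the bonds change in one stage.

I go on and look again at C7 and N9, then at O4 and C6. At 74% of the stretch of the path in which the bonds change the electronic energy at B3LYP-D3(BJ)/def2-SVP in the gas phase is 16.0 kcal/mol below the complex of the two partners, with C7-N9 at 1.40 Å (bond order 1.13), O4-C6 at 1.85 Å (0.69).

The point at 74% of that stretch is not the path's end: its energy stands 34.7 kcal/mol above the minimum at the product end of the path. The whole path carries a reaction energy in electronic energy between the minima at the two ends of the path at B3LYP-D3(BJ)/def2-SVP in the gas phase that comes to -50.7 kcal/mol.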